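Which bonds have to be made and which broken, going by the atom labels? Look at the reaction as drawn: `c1ccc([C:2]([CH:6]=[CH2:8])=[N+:4]=[N-:5])cc1>>c1ccc([C:2]2=[CH:6][CH2:8][N:5]=[N:4]2)cc1`. As drawn, from left to right, this step is a 1,5-electrocyclisation of a vinyldiazo compound to a 3H-pyrazole.

You need one new bond, C8-N5, and you break none outright. What do you have on the left? An open chain: C2 carries the phenyl ring and a diazo unit, in which N4 is joined to C2 and N5 is the terminal nitrogen. C2 also bears the vinyl group, with one hydrogen on C6 and two on C8. N4 has a formal positive charge, and N5 has a formal negative one. What do you have on the right? A ring of five atoms, C2, C6, C8, N5 and N4, with the phenyl ring on C2 and no formal charges. Which of the carbon bonds change? C6-C2 rises to a double bond, and C8-C6 drops to a single bond. The carbon-nitrogen bond at C2, double on the left, is single on the right. C8 is now a ring methylene, bonded to C6 and N5.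

A reaction energy is the difference between the reactant and the product, each at its lowest located minimum; the geometries come from B3LYP-D3(BJ)/def2-SVP and stay the same at both levels; the comparison is of electronic energies in the gas phase. This step's reaction energy is -8.7 kcal/mol at B3LYP-D3(BJ)/def2-SVP and -15.4 kcal/mol at ωB97M-V/def2-TZVP; that is a shift of -6.7 kcal/mol. Over 97 counted steps of this class, shifts run from -7.8 kcal/mol to -5.7 kcal/mol in eight cases of ten, with a median of -6.7 kcal/mol; among those counted, this step lies inside that span. For a further step of this class, take 6.7 kcal/mol off the value at B3LYP-D3(BJ)/def2-SVP, and the result estimates that step's reaction energy at ωB97M-V/def2-TZVP, allowing 1.1 kcal/mol (how far that span reaches from its median); the margin is on the shift between the two levels alone, not on how accurate either level is. On this step -8.7 kcal/mol less 6.7 kcal/mol gives -15.4 kcal/mol, which is the value computed at ωB97M-V/def2-TZVP to the tenth.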